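Every bond stays in place across this step, and the molecule at the end is drawn just as at the start: `c1cc[c:2]([cH:6]c1)-[c:1]1[c:7]([n:9]c(-c2ccccc2)s1)-[n:10]1[c:3](nc(c[cH:8]1)=S)[OH:4]`. The thione carbon sits in a pyrimidine ring, and that ring also holds N10 and C3, the carbon that carries the hydroxy group, with H4 on its oxygen. C3 lies between N10 and the other ring nitrogen. C8 is the ring carbon on the far side of N10, and it carries H8. N10 is bonded to C7 of a thiazole ring, whose other members are C1, a sulfur atom, a carbon bearing a phenyl ring, and N9. C1 carries a phenyl ring of its own through C2.

Behind both energies and geometries stands OrbMol v2, a neural network potential. The single bond N10-C7 joins the pyrimidine and thiazole rings, and it is the part that moves. The motion is a turn about the bond linking two aromatic rings, through the flat form. Around N10-C7, C8 bears a hydrogen, C3 bears a hydroxy group, N9 is bare and C1 bears an aryl ring.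

The drawing leaves several things open. Which atoms face each other when the rings pass? How far do the rings turn on the way through? How tight do the contacts get on each edge? Does the phenyl ring on C1 stay put or move along? And what does the passage cost?

Take the shape first. In the flat form C3 lines up with N9, and C8 with C1. The angle between the two ring planes goes from about 45° in the form it leaves to 0° at the saddle and to about 45° in the form it reaches. The torsion C3-N10-C7-C1 is 180° at the saddle. The angle C3-N10-C7 reads 125° in the transition structure, against 123° in the form it leaves and 123° in the form it reaches.

Now read each edge in turn. At the saddle point, where C3 meets N9, H4···N9 is down to 1.63 Å. On the edge where C8 faces C1, the closest contact at the saddle point is H8···C2 at 2.21 Å. The potential approximates ωB97M-V in def2-TZVPD. A turn about C1-C2 comes with the motion.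

Last come the energies. Barriers count from the starting minimum, as gas-phase electronic energy, except where stated. The passage takes a barrier of 4.6 kcal/mol in electronic energy and a free energy barrier of 5.0 kcal/mol at 298 K (Grimme's treatment of low modes). A single initial conformer underlies the barrier. The end minus the start comes to 0.0 kcal/mol in electronic energy, and the two count as level. In free energy at 298 K the end lies at -0.1 kcal/mol against the start. The passage with C3 facing C1 was not computed.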